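The bonds to be made and broken are read from the labelled reaction `C[C:3](=[CH2:4])[C:9](c1cccc([N+](=O)[O-])c1)=[N+:2]=[N-:6]>>C[C:3]1=[C:9](c2cccc([N+](=O)[O-])c2)[N:2]=[N:6][CH2:4]1`. As drawn, from left to right, this step is a 1,5-electrocyclisation of a vinyldiazo compound to a 3H-pyrazole. The single bond that has to be made joins C4 to N6, and the drawing shows no bond broken outright. In the reactant, C3 carries a methyl group, is doubly bonded to the methylene carbon C4 and is singly bonded to C9. The carbon C9 bears an aryl group, a phenyl ring with a nitro group in the meta position, and it is also the carbon of the diazo unit. The inner nitrogen of that unit, N2, carries a formal positive charge, and the terminal nitrogen, N6, carries a formal negative charge. The atoms C4, C3, C9, N2 and N6 form an open chain in the reactant, with C4 and N6 as its unbonded ends. In the product, C4-N6 is the new bond, and it closes a five-membered ring. C4-C3 and C9-N2 drop to single bonds, and C3-C9 rises to a double bond. C4 is now a saturated methylene carbon bonded to C3 and N6, and N2 and N6 bear no formal charge in the product. All barriers rest on electronic energies from B3LYP-D3(BJ)/def2-SVP; the structures are the gas-phase ones throughout, and a solvent model is laid on them in single-point calculations; the zero of every barrier is the reactant at its lowest located minimum. The barrier of this step is 23.0 kcal/mol in a conductor-like polarizable continuum model of acetonitrile, 22.4 kcal/mol in the SMD (solvation model based on density) continuum model of acetonitrile; that makes a shift of -0.6 kcal/mol. With 99 steps of this class counted, the shifts centre on a median of -0.6 kcal/mol, with eight of ten inside -0.7 kcal/mol to -0.3 kcal/mol; this step belongs to those counted and lies within that span. As for a further step of this class, the barrier in the SMD model of acetonitrile is estimated as the one in the conductor-like model of acetonitrile less 0.6 kcal/mol, plus or minus 0.3 kcal/mol, the farthest that the span runs from its median; the margin is as wide as the shift scatters in the class and says nothing of a model's accuracy. Put to this step, the rule gives 23.0 kcal/mol less 0.6 kcal/mol, or 22.4 kcal/mol: to the tenth the barrier computed in the SMD model of acetonitrile; without the 0.6 kcal/mol of the rule the gap is 0.6 kcal/mol.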